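Which bonds change in the reaction `C[C:2](C)=[S+:4][O-:9].COC(=O)[C:6](OC(C)=O)=[CH2:7]>>COC(=O)[C@:6]1(OC(C)=O)[O:9][S:4][C:2](C)(C)[CH2:7]1`, and how high is the barrier of this step?

Two bonds have to be made: C2-C7 and O9-C6. No bond is lost altogether. C2-S4 drops to a single bond, and C7-C6 drops to a single bond. S4-O9 is drawn as a single bond on both sides of the arrow.

One partner, `C[C:2](C)=[S+:4][O-:9]`, holds a chain of three atoms, C2, S4 and O9. Two methyl groups are bonded to C2, which is doubly bonded to S4. S4 bears a formal positive charge, and the terminal atom O9 bears a formal negative charge. The other partner, `[CH2:7]=[C:6](OC(C)=O)C(=O)OC`, has a double bond between C6 and C7. C7 is a methylene end with two hydrogens, and C6 bears a methyl ester group and an acetoxy group. Neither of these two groups holds a labelled atom.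

The two ends of the chain are C2 and O9, so the chain adds across the double bond between C6 and C7. C2 joins the methylene end C7, and O9 joins C6. The product, `COC(=O)[C@@:6]1(OC(C)=O)[CH2:7][C:2](C)(C)[S:4][O:9]1`, contains a five-membered ring of C6, O9, S4, C2 and C7. In this ring C2 has four neighbours: two methyl carbons, S4 and C7. C6 also has four neighbours: C7, O9, the ester carbon and the acetoxy oxygen. S4 has two neighbours, O9 and C2, and neither S4 nor O9 bears a formal charge in the product. C2-C7 and O9-C6 form in the same step. The transition state of this step is endo, with the carbonyl group of the methyl ester s-cis to the C6-C7 double bond, and its reacting atoms form a ring of five atoms.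

Each number in a solvent rests on single points at the gas-phase geometries, in electronic energy at B3LYP-D3(BJ)/def2-SVP, and is set against the gas phase; the barrier is counted from the complex of the two partners; up to 0.5 kcal/mol counts as about the same. For this step the calculation finds a barrier of 16.1 kcal/mol in the gas phase. With the conductor-like model, acetonitrile lowers the barrier by 0.3 kcal/mol; toluene lowers it by 0.2 kcal/mol: both count as about the same as in the gas phase. With SMD, acetonitrile lowers the barrier by 0.9 kcal/mol; toluene lowers it by 0.5 kcal/mol: the second counts as about the same as in the gas phase. Between the conductor-like model and SMD the barrier differs most for acetonitrile: by 0.6 kcal/mol, SMD's being the lower. The charges are IAO charges. The labelled atoms are C2, S4 and O9 of the chain and C6 and C7 of the alkene partner; at them C2-C7 and O9-C6 form, while C2-S4 and C7-C6 each drop to a single bond. Signs aside, the labelled atoms bear 0.29 e less charge at the transition state than at the reactant end of the path. Take 100 steps computed alike whose labelled atoms bear over 0.10 e less charge, signs aside, at the transition state: acetonitrile in the conductor-like model lowers the barrier in 31 of them, leaves it about the same in 35 and raises it in 34; this step is among the 35 with about the same barrier; in SMD acetonitrile lowers this step's barrier. The def2-SVP basis is too small for the bonds of oxidised sulfur. B3LYP-D3(BJ)/def2-SVP puts this step's gas-phase barrier too low: on the same geometries ωB97M-V/def2-TZVP gives 24.3 kcal/mol.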